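Which bonds change in the step `C/[N:1]=[N+:7](\C)[N-:9]c1cccc(Cl)c1.Cl[C:5]#[CH:8]>>C[N:1]1[N:7](C)[N:9](c2cccc(Cl)c2)[C:5](Cl)=[CH:8]1`, and what sits at the atoms that react?

The azimine `C/[N:1]=[N+:7](\C)[N-:9]c1cccc(Cl)c1` has a chain of three nitrogens. N1 bears a methyl group and is double-bonded to N7. N7, the central nitrogen, bears a second methyl group and the formal positive charge. N9 bears the formal negative charge and an aryl group, a phenyl ring with a chlorine meta to the ring carbon bonded to N9. The alkyne `[CH:8]#[C:5]Cl` has its two carbons joined by a triple bond: C5 bears a chlorine and C8 bears a hydrogen.

As drawn, from left to right, this step is a 1,3-dipolar cycloaddition of an azimine to an alkyne.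

Two bonds form. N1-C8 joins the methyl-bearing end of the nitrogen chain to the hydrogen-bearing carbon of the alkyne, and N9-C5 joins the aryl-bearing end of the chain to the chlorine-bearing carbon. N1-N7 drops to a single bond. C8-C5, drawn triple in the alkyne, is drawn double in the product `C[N:1]1[CH:8]=[C:5](Cl)[N:9](c2cccc(Cl)c2)[N:7]1C`. This product has a ring of five atoms as drawn, running N1, N7, N9, C5, C8. Each of its three ring nitrogens has three single bonds, and the drawing puts a formal charge on none of them.

As its zero a barrier has the separated molecules; every structure stays as optimised in the gas phase; a solvent model changes the energy alone; one level serves throughout, B3LYP-D3(BJ)/def2-SVP, and the energies are electronic.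

This step's barrier stands at 8.8 kcal/mol in the gas phase and at 10.3 kcal/mol in a conductor-like polarizable continuum model of toluene: a change of +1.5 kcal/mol.

Taking the 406 counted steps of the class together, the shifts centre on a median of +2.0 kcal/mol, with eight of ten inside +0.8 kcal/mol to +3.3 kcal/mol; this step belongs to those counted and lies within that span.

As for a further step of this class, its barrier in the gas phase plus 2.0 kcal/mol stands for the one in the conductor-like model of toluene; the margin that goes with the estimate is 1.3 kcal/mol, the farthest that the span runs from its median; that margin is on the change of medium alone; more than half of the median shift is margin here (1.3 kcal/mol of 2.0 kcal/mol): the direction carries to a further step, the size much less so.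

For the step at hand, 8.8 kcal/mol plus 2.0 kcal/mol gives 10.8 kcal/mol; in the conductor-like model of toluene the calculation finds 10.3 kcal/mol, a distance of 0.5 kcal/mol, inside the margin; had nothing been added, 1.5 kcal/mol would lie between the two.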